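`N/[N:9]=[C:6](\O)[CH2:2][CH:5]=O`

The bonds to be made and broken here are these: C5-N9 forms and C2-C5 breaks, in the reaction `N/[N:9]=[C:6](\O)[CH2:2][CH:5]=O>>N[N:9]([CH:5]=O)[C:6](O)=[CH2:2]`. On the left, C6 carries a hydroxyl group and is doubly bonded to N9, which bears an amino group. C6 is also joined to the methylene carbon C2, and C2 holds the formyl carbon C5. On the right, the formyl group stands on N9, which has three bonded neighbours: the amino nitrogen, C5 and C6. The formyl group has therefore moved from carbon to nitrogen as a unit, with C5 keeping its oxygen and its hydrogen. The drawings also show the two bonds around C6 exchanging their character: C2-C6 rises to a double bond, and C6-N9 drops to a single bond. No hydrogen changes its place between the two drawings. The amino group and the hydroxyl group appear on both sides. Read around the skeleton, C2, C5, N9 and C6 close a circuit, and at the transition state the reacting atoms form a ring of four atoms.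

What is open can be put as questions. Does the path pass through an intermediate, or does it run as a single passage? Where, in the stretch in which the bonds change, does the transition state lie? How high does it stand? And at what point of that stretch is each of C5-N9 and C2-C5 half changed?

Following the path calls for two conventions. Unless something else is named, an energy here is an electronic energy at B3LYP-D3(BJ)/def2-SVP in the gas phase, and a barrier is counted from the minimum at the reactant end of the path. In the same way, by bond order is meant the Wiberg bond order in the IAO basis, by charge the IAO charge.

Near the start of the stretch, the atoms to look at are C5 and N9, the pair that has to bond, and C5 and C2, the pair that has to part. 1% into the stretch of the path in which the bonds change, the electronic energy at B3LYP-D3(BJ)/def2-SVP in the gas phase stands at 11.1 kcal/mol above the minimum at the reactant end of the path; C5-N9 is 2.26 Å long (bond order 0.09), C2-C5 is 1.55 Å long (0.94).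

The next thing to look at is the overall shape of the passage. In the calculation, the path runs in one stage. The top of the path comes next. The transition state lies at 53% of the stretch of the path in which the bonds change, and judged by how far the bond changes have come, the transition state is late.

At that saddle point the four-membered ring holds the same two atom pairs, and they are the ones to inspect. 53% into the stretch of the path in which the bonds change, the electronic energy at B3LYP-D3(BJ)/def2-SVP in the gas phase stands at 46.6 kcal/mol above the minimum at the reactant end of the path; C5-N9 is 1.55 Å long (bond order 0.76), C2-C5 is 2.13 Å long (0.43).

The height of this saddle point answers the question of the climb, which comes out as a barrier of 46.6 kcal/mol in electronic energy above the minimum at the reactant end of the path at B3LYP-D3(BJ)/def2-SVP in the gas phase. Beside it stands a barrier of 49.7 kcal/mol in electronic energy above the minimum at the reactant end of the path at ωB97M-V/def2-TZVP//B3LYP-D3(BJ)/def2-SVP in the gas phase.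

For the course of each bond, the midpoint of its change is the place to locate. C5-N9 is half changed at 40% of the stretch of the path in which the bonds change, and C2-C5 is half changed at 50% of that stretch.

Past the saddle point, the same two atom pairs are the ones to read again. 75% into the stretch of the path in which the bonds change, the electronic energy at B3LYP-D3(BJ)/def2-SVP in the gas phase stands at 26.9 kcal/mol above the minimum at the reactant end of the path; C5-N9 is 1.45 Å long (bond order 0.92), C2-C5 is 2.57 Å long (0.04). At 75% of that stretch the path is not yet at its end: the energy there lies 30.5 kcal/mol above the minimum at the product end of the path. The calculation finds a reaction energy of -3.6 kcal/mol in electronic energy between the minima at the two ends of the path at B3LYP-D3(BJ)/def2-SVP in the gas phase.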